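I start at the reactant, with every bond still as drawn. The molecule is `C[C:8](=O)[C:1](C)(N)[NH:2][CH:3]=[O:5]`. C1 is the hub. It carries a methyl group, an amino group, the acetyl carbon C8 and the amide nitrogen N2. N2 carries the formyl group, which is C3 with its hydrogen H3 and its oxygen O5.

Now the products. I read three of them: `[O+:5]#[C-:3]`, `[H]/[N:2]=[C:1](\C)N` and `C[CH:8]=O`. That tells me what has to happen. H3 leaves the formyl carbon, so C3-H3 breaks. H3 ends up on the acetyl carbon, so C8-H3 forms. The acetyl group leaves the hub, so C1-C8 breaks. The formyl carbon leaves the nitrogen, so N2-C3 breaks. What stays on C1 is the amidine, where C1-N2 rises to a double bond. C3 and O5 go off as carbon monoxide, where C3-O5 rises to a triple bond.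

I trace the atoms that take part. C1, N2, C3, H3 and C8 close a ring of five at the transition state. O5 hangs outside that ring, on C3.

My questions are these. Where do the atoms stand when the stretch of bond change opens? Does the hydrogen leave C3 and arrive at C8 in one motion? Where on the path is the top, and how high is it? What is left of the old bonds at the far end?

I need conventions to read any of this. On bonding, charges are IAO charges and bond orders are Wiberg bond orders in the IAO basis. On energy, barriers are counted from the minimum at the reactant end of the path; unless something else is named they are given in electronic energy, in the gas phase, at B3LYP-D3(BJ)/def2-SVP.

I look at the four changing bonds at the opening of the stretch, and at the distance H3 still has to cross. The calculation finds that at 1% of the stretch of the path in which the bonds change the electronic energy at B3LYP-D3(BJ)/def2-SVP in the gas phase is 19.8 kcal/mol above the minimum at the reactant end of the path, with C8-H3 at 2.12 Å (bond order 0.03), C3-H3 at 1.12 Å (0.87), C1-C8 at 1.84 Å (0.76), N2-C3 at 1.37 Å (1.19).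

Next I watch the hydrogen itself. It has one bond to give up and one to make. For this pair, along the path C3-H3 and C8-H3 change together.

Then the top. As for its place, the transition state lies at 37% of the stretch of the path in which the bonds change. How high is it? The path's own summit stands as a barrier in electronic energy above the minimum at the reactant end of the path at B3LYP-D3(BJ)/def2-SVP in the gas phase that comes to 68.3 kcal/mol. A single-point energy on the same geometry yields a barrier in electronic energy above the minimum at the reactant end of the path at ωB97M-V/def2-TZVP//B3LYP-D3(BJ)/def2-SVP in the gas phase that comes to 76.6 kcal/mol.

One bond of the ring I have left aside, the one between nitrogen and the formyl carbon. How does it compare with the hydrogen's new bond at the top? In the computed structure, at the transition state, C8-H3 is further along than N2-C3.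

Now I go to the product end. I want to see how far apart the three fragments stand, and what bond order remains between N2 and C3. There, at 99% of the stretch of the path in which the bonds change the electronic energy at B3LYP-D3(BJ)/def2-SVP in the gas phase is 31.6 kcal/mol above the minimum at the reactant end of the path, with C8-H3 at 1.11 Å (bond order 0.87), C3-H3 at 2.13 Å (0.04), C1-C8 at 2.86 Å (0.01), N2-C3 at 2.26 Å (0.19).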